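Given the step `[CH:8]#[N+:2][NH-:5].c1ccc(CC[C:7]#[CH:1])cc1>>c1ccc(CC[c:7]2[nH:5][n:2][cH:8][cH:1]2)cc1`, the forecaster thought first of a ring: the chain of three atoms in one molecule would add across the triple bond of the other. As drawn, from left to right, this step is a 1,3-dipolar cycloaddition of a nitrile imine to an alkyne. Partner A is `[CH:8]#[N+:2][NH-:5]`, which bears N2, N5 and C8, and partner B is `[CH:1]#[C:7]CCc1ccccc1`, which bears C1 and C7. The drawing places N2 at the centre of partner A, with C8 at one end of the chain and N5 at the other. In partner B, C1 is the terminal carbon of the triple bond and C7 carries the phenethyl chain. Two bonds form, C8-C1 and N5-C7, and they close a ring of five atoms: C8, C1, C7, N5 and N2. The phenethyl chain stands outside that ring, attached to C7 through its two methylene groups.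

The forecaster judged partner A to be a reactive species. It reasoned that closing this ring should release a great deal of energy. The forecaster concluded that the barrier should be low and that the transition state should come early. Both forming bonds would then still be long at the saddle point.

Turning to the calculated energies, unless the sentence names something else, read every energy as enthalpy at M06-2X/def2-TZVP on geometries from B3LYP-D3(BJ)/def2-SVP in the gas phase and every barrier as measured from the separated molecules. For the step as a whole, the calculation gives a -104.1 kcal/mol reaction energy at M06-2X/def2-TZVP//B3LYP-D3(BJ)/def2-SVP in the gas phase, in enthalpy, between the separate, relaxed molecules of the two sides. The climb to the saddle point enters first as a 3.1 kcal/mol barrier at B3LYP-D3(BJ)/def2-SVP in the gas phase, in electronic energy, above the separated molecules. A second figure for that climb is an 8.8 kcal/mol barrier at M06-2X/def2-TZVP//B3LYP-D3(BJ)/def2-SVP in the gas phase, in enthalpy, above the separated molecules. The blind forecast of 10.0 kcal/mol for the barrier in enthalpy above the separated molecules at M06-2X/def2-TZVP//B3LYP-D3(BJ)/def2-SVP in the gas phase lies 1.2 kcal/mol over the calculated value and counts as a hit.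

The geometry of the saddle point comes next, one new bond at a time. The optimised structure has C8-C1 measuring 2.28 Å at the transition state. The forecast of 2.20 Å for C8-C1 is 0.08 Å shorter than the calculated value and counts as a hit. The other new bond appears with N5-C7 measuring 2.47 Å. The forecast of 2.45 Å for N5-C7 is 0.02 Å shorter than the calculated value and counts as a hit. For comparison, the path ends with C8-C1 measuring 1.42 Å at the product end of the path and N5-C7 measuring 1.36 Å.

What does reaching this geometry cost each partner? The electronic distortion energy of partner A at B3LYP-D3(BJ)/def2-SVP in the gas phase, 10.6 kcal/mol, is larger than that of partner B, 6.2 kcal/mol. Against that cost stands an electronic interaction energy of -13.8 kcal/mol between the two distorted partners at the transition state at B3LYP-D3(BJ)/def2-SVP in the gas phase. How do the frontier orbitals of the two partners face each other? Partner A brings the HOMO of partner A at -6.5 eV at B3LYP-D3(BJ)/def2-SVP and the LUMO of partner A at -0.7 eV at B3LYP-D3(BJ)/def2-SVP. Partner B brings the HOMO of partner B at -6.7 eV at B3LYP-D3(BJ)/def2-SVP and the LUMO of partner B at -0.2 eV at B3LYP-D3(BJ)/def2-SVP. The gap from the HOMO of partner A to the LUMO of partner B at B3LYP-D3(BJ)/def2-SVP, 6.3 eV, is larger than the gap from the HOMO of partner B to the LUMO of partner A at B3LYP-D3(BJ)/def2-SVP, 6.0 eV.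

For the electronic structure along the path, by bond order is meant the Wiberg bond order in the IAO basis, by charge the IAO charge, at B3LYP-D3(BJ)/def2-SVP. The path has a single stage. At the two ends of partner A, the calculation starts from C8 with a charge of -0.24 e at the reactant end of the path and N5 with a charge of -0.39 e. The saddle point has C8 with a charge of -0.15 e at the transition state and N5 with a charge of -0.36 e. On partner B, the path starts from C1 with a charge of -0.24 e at the reactant end of the path and C7 with a charge of -0.03 e. The saddle point there has C1 with a charge of -0.25 e at the transition state and C7 with a charge of -0.02 e.

Inside the two partners, the saddle point has an N2-N5 bond order of 1.51, a C8-N2 bond order of 2.11 and a C1-C7 bond order of 2.63. The new bonds reach a C8-C1 bond order of 0.25 and an N5-C7 bond order of 0.19. How far have these two bonds come? C8-C1 stands at 19% of its change in bond order, and N5-C7 stands at 15% of its change in bond order. The two forming bonds have made 17% of their change in bond order on average. The blind forecast that the transition state would be early holds: the saddle point is early.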